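The question is which bonds change, in what sequence, where the transition state lies and how high the barrier is when `CC(C)(C)C=C=O` and `O=C=CF` react.

The first ketene, `CC(C)(C)[CH:3]=[C:7]=O`, carries a tert-butyl group and one hydrogen on its terminal carbon C3, and the central carbon C7 next to it bears the carbonyl oxygen. The second ketene, `FC=[C:2]=[O:4]`, has O4 on its central carbon C2, and the carbon next to C2 carries one fluorine and one hydrogen. The drawn product, `CC(C)(C)[C@@H:3]1[C:7](=O)[O:4]/[C:2]1=C\F`, holds a four-membered ring. That ring runs through C3, C7, O4 and C2, in this order. C3 keeps the tert-butyl group, C7 keeps its carbonyl oxygen outside the ring, and C2 carries a double bond out of the ring to the carbon bearing the fluorine. Reading the drawing from left to right, two bonds form: C3-C2 and C7-O4. C3-C7 drops to a single bond, and C2-O4 drops to a single bond.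

As drawn, from left to right, this step is a [2+2] cycloaddition of two ketenes to a 4-alkylidene beta-lactone (the diketene type).

From these structures one would expect a polar sequence. The forecaster reasoned that each ketene would carry an electron-rich terminal carbon and an electron-poor central carbon, so it expected C3-C2 to form first. It reasoned that the fluorine would make C2 the better electrophile and would stabilise the negative charge developing on that fragment. It thought that the tert-butyl group would push electron density into C3 and help the attack. The forecaster expected C7-O4 to close behind the saddle point, as the charge-separated arrangement collapsed. The forecaster pictured one transition state on a path running in two stages, carbon-carbon first and carbon-oxygen second. The forecaster judged that transition state to be central, with the carbon-carbon bond part formed and the ring still open. The forecaster argued that building a four-membered ring from two cumulenes would cost energy, and it reasoned that the fluorinated partner should ease that cost.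

Now to the calculation. Barriers are counted from the complex of the two partners; unless something else is named they are given in electronic energy, in the gas phase, at B3LYP-D3(BJ)/def2-SVP. Charges are IAO charges and bond orders are Wiberg bond orders in the IAO basis.

Where does the transition state lie? The transition state comes at 47% of the stretch of the path in which the bonds change. The atoms to look at there are those of the new bonds C3-C2 and C7-O4. 47% into the stretch of the path in which the bonds change, the electronic energy at B3LYP-D3(BJ)/def2-SVP in the gas phase stands at 14.3 kcal/mol above the complex of the two partners; C3-C2 is 1.68 Å long (bond order 0.68), C7-O4 is 2.50 Å long (0.12). On its position, the blind forecast that the transition state would be central holds: judged by how far the bond changes have come, the transition state is central.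

How high is the climb to this saddle point? The calculation gives a barrier of 14.3 kcal/mol in electronic energy above the complex of the two partners at B3LYP-D3(BJ)/def2-SVP in the gas phase and a barrier of 13.3 kcal/mol in electronic energy above the complex of the two partners at ωB97M-V/def2-TZVP//B3LYP-D3(BJ)/def2-SVP in the gas phase. The blind forecast of 24.0 kcal/mol for the barrier in electronic energy above the complex of the two partners at B3LYP-D3(BJ)/def2-SVP in the gas phase was 9.7 kcal/mol too high.

Do the two new bonds change in step, or one after the other? C3-C2 is further along than C7-O4 at the transition state. C3-C2 reaches half of its change at 35% of the stretch of the path in which the bonds change, and C7-O4 reaches half of its change at 74% of that stretch. On the sequence itself, the blind forecast that C3-C2 would change before C7-O4 along the path holds: along the path C3-C2 changes before C7-O4.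

What remains to settle is the shape of the path. The forecast that the path would run in two stages does not hold: the path has a single stage.

Beyond the saddle point the same two bonds remain the ones to watch, now with the ring in view. 98% into the stretch of the path in which the bonds change, the electronic energy at B3LYP-D3(BJ)/def2-SVP in the gas phase stands at 18.7 kcal/mol below the complex of the two partners; C3-C2 is 1.52 Å long (bond order 0.97), C7-O4 is 1.44 Å long (0.91). At 98% of that stretch the path is not yet at its end: the energy there lies 18.2 kcal/mol above the minimum at the product end of the path. The step has a reaction energy in electronic energy between the minima at the two ends of the path at B3LYP-D3(BJ)/def2-SVP in the gas phase that comes to -36.9 kcal/mol.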